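The question is how the two partners in `c1ccc([N-:2][N+:8]#[CH:4])cc1.S=[C:3]=[N:6]c1ccccc1>>S=[c:3]1[n:2](-c2ccccc2)[n:8][cH:4][n:6]1-c1ccccc1` become the ring on the right, which bonds are new, and how high the barrier is on the way.

In `c1ccc([N-:2][N+:8]#[CH:4])cc1` a phenyl group sits on N2, which carries the formal negative charge. Next to it stands N8, with the formal positive charge and a triple bond to C4, and C4 carries one hydrogen. In `S=[C:3]=[N:6]c1ccccc1` the central atom C3 has a double bond to sulfur on one side and a double bond to N6 on the other, and N6 carries the second phenyl group. The product `S=[c:3]1[n:2](-c2ccccc2)[n:8][cH:4][n:6]1-c1ccccc1` is drawn with a ring of five atoms and with no formal charges. The ring is built from the chain N2, N8, C4 of the one molecule and the pair C3, N6 of the other. Sulfur stays outside it, on C3, and the phenyl groups stay on N2 and N6. Two bonds form: C4-N6 and N2-C3. The links N8-N2, C4-N8 and N6-C3 stand on both sides of the drawing.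

The step drawn here, read from left to right, is a 1,3-dipolar cycloaddition of a nitrile imine to an isothiocyanate. This way round at the carbon-nitrogen double bond is one of several ways in which these two partners could add: at either double bond of the isothiocyanate group, and either way round at each; calculation alone does not settle which way such partners take in an experiment.

The reading of the path goes from the reactant end to the product end. What follows is electronic energy at B3LYP-D3(BJ)/def2-SVP in the gas phase wherever nothing else is named, with each barrier counted from the complex of the two partners. For the bonds, the bond orders are of Wiberg's kind, in the IAO basis.

Where does the transition state lie? The transition state is reached at 31% of the stretch of the path in which the bonds change. The atoms to watch there are C4 with N6 and N2 with C3. Once 31% of the stretch of the path in which the bonds change lies behind, the electronic energy at B3LYP-D3(BJ)/def2-SVP in the gas phase has come to 21.5 kcal/mol above the complex of the two partners; C4-N6 measures 2.21 Å (bond order 0.24), N2-C3 measures 2.26 Å (0.23).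

How high is the barrier? The calculation gives a barrier of 21.5 kcal/mol at B3LYP-D3(BJ)/def2-SVP in the gas phase, in electronic energy, above the complex of the two partners. Beside it stands a barrier of 23.2 kcal/mol at ωB97M-V/def2-TZVP//B3LYP-D3(BJ)/def2-SVP in the gas phase, in electronic energy, above the complex of the two partners.

Is this transition state early or late? Early or late is judged here by the bond orders: on average the two forming bonds have come 20% of their way at the transition state (early under 40%, late over 60%), which makes it early; the place on the way, in per cent of the stretch, is a second measure. Along the path the bonds change in one stage.

Next, look again at the same atoms, C4 with N6 and N2 with C3. Once 99% of the stretch of the path in which the bonds change lies behind, the electronic energy at B3LYP-D3(BJ)/def2-SVP in the gas phase has come to 45.9 kcal/mol below the complex of the two partners; C4-N6 measures 1.41 Å (bond order 1.13), N2-C3 measures 1.48 Å (1.10).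

The point at 99% of that stretch is not the path's end: its energy stands 14.2 kcal/mol above the minimum at the product end of the path. The step as drawn carries a -60.1 kcal/mol reaction energy at B3LYP-D3(BJ)/def2-SVP in the gas phase, in electronic energy, between the minima at the two ends of the path.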